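Let us begin at the board with what sits on the reacting atoms in `CC(=O)[N-:1]/[N+:5](C)=[N:8]/C(F)(F)F.Cl[C:9]#[CH:6]>>CC(=O)[N:1]1[N:5](C)[N:8](C(F)(F)F)[CH:6]=[C:9]1Cl`. N1 carries the acetyl group and the formal negative charge. N5, the middle nitrogen, carries a methyl group and the formal positive charge. N8 carries the trifluoromethyl group. On the alkyne, C9 bears the chlorine and C6 bears the hydrogen. We draw N8-C6 and N1-C9 as the two new bonds. The product is drawn with a five-membered ring.

As drawn, from left to right, this step is a 1,3-dipolar cycloaddition of an azimine to an alkyne.

Before we look at any energy, let us retell what a forecaster made of these structures. The forecaster reasoned that the acetyl group on N1 would stabilise the dipole and make it less reactive. It thought the trifluoromethyl group on N8 would do the same. The forecaster judged that weak nitrogen-nitrogen pi bonding should keep the dipole high in energy and reactive all the same. It reasoned that the two new sigma bonds to carbon would cost one alkyne pi bond and the delocalisation of the dipole. It expected lone-pair repulsion among three adjacent nitrogens to temper the energy released. It expected the change from a charge-separated dipole to neutral sigma bonds to run downhill all the same.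

Now we need a convention: barriers are counted from the separated molecules; unless something else is named they are given in electronic energy, in the gas phase, at ωB97M-V/def2-TZVP//B3LYP-D3(BJ)/def2-SVP. For our step the calculation finds a 16.1 kcal/mol barrier in electronic energy above the separated molecules at ωB97M-V/def2-TZVP//B3LYP-D3(BJ)/def2-SVP in the gas phase. The blind forecast of 14.0 kcal/mol for the barrier in electronic energy above the separated molecules at ωB97M-V/def2-TZVP//B3LYP-D3(BJ)/def2-SVP in the gas phase lies 2.1 kcal/mol under the calculated value.

Next we ask where the count starts. The two partners also form a complex, and from that minimum we get a 21.1 kcal/mol barrier in electronic energy above the complex of the two partners at ωB97M-V/def2-TZVP//B3LYP-D3(BJ)/def2-SVP in the gas phase. How far apart do the two zeros lie on the method that gave us the geometries? Counted from the complex of the two partners the barrier in electronic energy at B3LYP-D3(BJ)/def2-SVP in the gas phase is 7.2 kcal/mol higher than counted from the separated molecules. Keep basis-set superposition in mind: with a double-zeta basis, partners that sit close use each other's basis functions, so the complex and the saddle point both come out a few kcal/mol too low relative to the separated molecules.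

Let us now keep the geometries and change the method. Side by side, the barrier in electronic energy above the separated molecules in the gas phase, always with the saddle point and the minima on both sides as optimised at B3LYP-D3(BJ)/def2-SVP, comes to 9.9 kcal/mol at B3LYP-D3(BJ)/def2-SVP, 16.5 kcal/mol at M06-2X/def2-TZVP, 13.5 kcal/mol at PBE0-D3(BJ)/def2-TZVP, 16.2 kcal/mol at ωB97X-D/6-311+G(d,p) and 16.1 kcal/mol at ωB97M-V/def2-TZVP. We can write each shift on the board on its own. In electronic energy in the gas phase, the change from B3LYP-D3(BJ)/def2-SVP to M06-2X/def2-TZVP//B3LYP-D3(BJ)/def2-SVP raises the barrier, counted from the separated molecules, by 6.6 kcal/mol. Beside it goes the second entry: in electronic energy in the gas phase, the change from B3LYP-D3(BJ)/def2-SVP to PBE0-D3(BJ)/def2-TZVP//B3LYP-D3(BJ)/def2-SVP raises the barrier, counted from the separated molecules, by 3.6 kcal/mol. The third entry completes our column: in electronic energy in the gas phase, the change from B3LYP-D3(BJ)/def2-SVP to ωB97X-D/6-311+G(d,p)//B3LYP-D3(BJ)/def2-SVP raises the barrier, counted from the separated molecules, by 6.3 kcal/mol.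

Where does the step lead? The path delivers a reaction energy of -59.3 kcal/mol in electronic energy between the minima at the two ends of the path at ωB97M-V/def2-TZVP//B3LYP-D3(BJ)/def2-SVP in the gas phase. We also note a reaction energy of -58.2 kcal/mol in electronic energy between the minima at the two ends of the path at B3LYP-D3(BJ)/def2-SVP in the gas phase. The board then takes a reaction energy of -64.3 kcal/mol in electronic energy between the separate, relaxed molecules of the two sides at ωB97M-V/def2-TZVP//B3LYP-D3(BJ)/def2-SVP in the gas phase. The blind forecast of -45.0 kcal/mol for the reaction energy in electronic energy between the separate, relaxed molecules of the two sides at ωB97M-V/def2-TZVP//B3LYP-D3(BJ)/def2-SVP in the gas phase lies 19.3 kcal/mol over the calculated value.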